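Bonds to make and break in `o1[cH:8][cH:9][cH:3][cH:4]1.c1ccc([C:7](c2ccccc2)=[S:6])cc1>>c1ccc([C:7]2(c3ccccc3)[C@@H:8]3O[C@@H:4]([CH:3]=[CH:9]3)[S:6]2)cc1`: C8-C7 and C4-S6 to make, none to break outright. The step drawn here, read from left to right, is a hetero-Diels-Alder reaction of a diene with a thiocarbonyl compound. The diene is furan, `o1[cH:8][cH:9][cH:3][cH:4]1`: a five-membered ring of one oxygen and four carbons, each carbon with one hydrogen. The ring oxygen is bonded to C8 and C4, and C9 and C3 link those two ends. In the Kekulé drawing the double bonds are C8-C9 and C3-C4, with C9-C3 single. The thiocarbonyl partner is thiobenzophenone, `c1ccc([C:7](c2ccccc2)=[S:6])cc1`: C7 carries two phenyl groups and a double bond to S6, and S6 bears nothing else. Note which end goes where: C8 takes the carbon end of the thiocarbonyl group, C4 the sulfur end. C7-S6 drops to a single bond. C8-C9 drops to a single bond. C3-C4 drops to a single bond. C9-C3 rises to a double bond. The product is `c1ccc([C:7]2(c3ccccc3)[C@@H:8]3O[C@@H:4]([CH:3]=[CH:9]3)[S:6]2)cc1`, a bridged bicycle: a new six-membered ring runs through C8, C9, C3, C4, S6 and C7, and the ring oxygen is a one-atom bridge linking C8 and C4. C8 now bears hydrogen, oxygen, C9 and C7. C4 bears hydrogen, oxygen, C3 and S6. C7 is a saturated carbon with S6, C8 and both phenyl groups. In this class two molecules meet at the saddle point; its barriers here are measured from the separated molecules, at B3LYP-D3(BJ)/def2-SVP, gas phase, on that level's own geometries and harmonic frequencies. The zero-point energy is the vibrational energy left at absolute zero; the saddle point's share less the starting point's is added to the electronic barrier. This step's barrier goes from 12.4 kcal/mol in electronic energy to 13.3 kcal/mol with zero-point energy: by +0.9 kcal/mol. 148 steps of the class are counted: their median correction is +1.4 kcal/mol, and four of five run from +0.9 kcal/mol to +1.8 kcal/mol; this step's correction lies at the lower end of that range. On a further step of the class add 1.4 kcal/mol to the electronic barrier and keep a margin of 0.5 kcal/mol: that held in at least four of five counted steps. Tried on this step: 12.4 kcal/mol and 1.4 kcal/mol add up to 13.8 kcal/mol; the calculation gives 13.3 kcal/mol: 0.5 kcal/mol off, inside the margin.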